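What could the forecaster see, and what was hidden? It saw the drawn reactant `N#[C:8][CH2:3]/[C:5](N)=[N:1]/N` and the drawn product `N#[C:8][N:1](N)[C:5](N)=[CH2:3]`, the list of bonds that change, and the method to be used. It saw no energy, no length and no bond order.

The structures alone say this. The cyano group hangs on the methylene carbon C3 through its carbon C8. C3 is joined to C5, which carries an amino group and is doubly bonded to N1, and N1 carries a further amino group. In the product the cyano group stands on N1. So N1-C8 forms and C3-C8 breaks. C3-C5 rises to a double bond, and C5-N1 drops to a single bond. The reacting atoms C3, C5, N1 and C8 form a ring of four atoms at the transition state.

How did the forecaster get from there to a barrier? The forecaster reasoned that the cyano carbon could bond to both ends of the backbone while it moves. It thought that the nitrile nitrogen could carry negative charge, so that a cationic framework over C3, C5 and N1 would be left. The forecaster argued that the two amino groups would feed electrons into that framework, which should make loosening the old bond cheaper. It reasoned that the lone pair of N1 would push toward C8. Against this the forecaster judged that a shift across four centres would be costly and that bond breaking would weigh heaviest in the price. Its figure for the barrier would balance these two sides.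

And the geometry? The forecaster expected the two partial bonds to C8 to be alike in length, with the breaking one the longer. It reasoned that the nitrogen would pull the migrating carbon toward itself. The forecaster pictured both bonds as midway through their change and the double bond as moving along with them, so it concluded that the transition state would be central.

Now the calculation, one question at a time. Is there a single pass or a stop on the way? Here the path runs in one stage, and the saddle point has a single imaginary frequency of 460i cm-1.

How close has C8 come to N1 at that point? The optimised structure has N1-C8 measuring 1.47 Å at the transition state, to be set beside N1-C8 measuring 1.34 Å at the product end of the path. On this distance, the blind forecast of 1.95 Å for N1-C8 at the transition state came out 0.48 Å too long.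

How long has the old bond become? It starts with C3-C8 measuring 1.46 Å at the reactant end of the path, and the saddle point shows C3-C8 measuring 1.93 Å at the transition state. The forecast of 2.10 Å for C3-C8 came out 0.17 Å too long.

Which of the two stretches does the imaginary mode carry? In that mode C3-C8 makes up 90% of the stretching of the two forming and breaking bonds in the imaginary mode, while N1-C8 makes up 10% of the stretching of the two forming and breaking bonds in the imaginary mode.

What does the crossing cost? A convention has to be fixed before any figure means something: energies are given in electronic energy at B3LYP-D3(BJ)/def2-SVP in the gas phase, unless something else is named, and a barrier is counted from the minimum at the reactant end of the path. The product side comes with a reaction energy of 16.9 kcal/mol in electronic energy between the minima at the two ends of the path at B3LYP-D3(BJ)/def2-SVP in the gas phase. For the climb the calculation finds a barrier in electronic energy above the minimum at the reactant end of the path at B3LYP-D3(BJ)/def2-SVP in the gas phase that comes to 55.9 kcal/mol. As to that height, the blind forecast of 36.0 kcal/mol for the barrier in electronic energy above the minimum at the reactant end of the path at B3LYP-D3(BJ)/def2-SVP in the gas phase came out 19.9 kcal/mol too low.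

Lengths alone do not say how much bonding is present, and a second convention is needed: bond orders are Wiberg bond orders in the IAO basis and charges are IAO charges. The bonds to the migrating carbon show a bond order of 0.88 for N1-C8 at the transition state and a bond order of 0.51 for C3-C8. Along the backbone there are a bond order of 1.12 for C3-C5 and a bond order of 1.34 for C5-N1.

Where does charge sit? N1 goes from -0.26 e on N1 at the reactant end of the path to -0.05 e on N1 at the transition state. C3 goes from -0.29 e on C3 at the reactant end of the path to -0.46 e on C3 at the transition state. C8 goes from 0.15 e on C8 at the reactant end of the path to 0.12 e on C8 at the transition state.

How much of the change is done at the top? Counted in bond order, N1-C8 has made 75% of its change in bond order, and C3-C8 has made 52% of its change in bond order. On average the two forming and breaking bonds stand at 63% of their change in bond order. On the place of the saddle point along the path, the blind forecast that the transition state would be central does not hold: the saddle point is late.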